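Begin with the frontier orbital energies of the two molecules in this step: `C1C[C:5](=[O+:9][O-:6])C1.Brc1ccc(C[OH:4])cc1>>Brc1ccc(C[O:4][C:5]2([O:9][OH:6])CCC2)cc1`. The step drawn here, read from left to right, is an addition of the O-H bond of a single water or alcohol molecule across a carbonyl oxide, computed in the gas phase. Partner A is `[O-:6][O+:9]=[C:5]1CCC1`, which bears C5, O6 and O9, and partner B is `[OH:4]Cc1ccc(Br)cc1`, which bears O4 and H4. Here the level is B3LYP-D3(BJ)/def2-TZVP//B3LYP-D3(BJ)/def2-SVP in the gas phase, energies are told in electronic energy and a barrier is measured from the complex of the two partners, save where something else is named. Partner A has the HOMO of partner A at -6.0 eV at B3LYP-D3(BJ)/def2-SVP and the LUMO of partner A at -1.9 eV at B3LYP-D3(BJ)/def2-SVP. Partner B has the HOMO of partner B at -6.6 eV at B3LYP-D3(BJ)/def2-SVP and the LUMO of partner B at -0.7 eV at B3LYP-D3(BJ)/def2-SVP. Which pairing of a filled orbital on one partner with an empty orbital on the other lies closer? The gap from the HOMO of partner B to the LUMO of partner A at B3LYP-D3(BJ)/def2-SVP, 4.8 eV, is smaller than the gap from the HOMO of partner A to the LUMO of partner B at B3LYP-D3(BJ)/def2-SVP, 5.3 eV.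

What has to change in the drawing? C5-O4 forms, O6-H4 forms, and O4-H4 breaks, while C5-O9 drops to a single bond. The ring of partner A has four atoms, all carbon. C5 is the ring carbon bearing O9, and O6 stands at the end of the chain of two oxygens. Partner B carries O4 on a methylene carbon, and that carbon stands on a benzene ring with bromine at the opposite ring position. In the product, C5 bears both O4 and O9, and the former H4 sits on O6. By bond order is meant the Wiberg bond order in the IAO basis, by charge the IAO charge, at B3LYP-D3(BJ)/def2-SVP. How long are these bonds at the transition state, how far has each come, and where does that point lie between the two ends?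

The optimised transition state has C5-O4 at 2.08 Å and O6-H4 at 1.38 Å and O4-H4 at 1.11 Å at the transition state. Partner B brings O4-H4 measuring 1.00 Å at the reactant end of the path. The two new bonds end with C5-O4 measuring 1.41 Å at the product end of the path and O6-H4 measuring 0.98 Å.

Does H4 part from O4 and reach O6 in separate stretches of the path, or in one movement? Along the path O6-H4 and O4-H4 change together. In bond order, O6-H4 has covered 25% of the way to its product bond order at the transition state, and O4-H4 has covered 24% of the way to its product bond order.

And the carbon-oxygen bond that joins the partners? C5-O4 has covered 29% of the way to its product bond order.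

Where, then, does the saddle point lie? The three forming and breaking bonds have made 26% of their change in bond order on average. The transition state is early, and along the path the bonds change in one stage.

What does it cost to bend each partner into this shape? The electronic distortion energy of partner A at B3LYP-D3(BJ)/def2-SVP in the gas phase, 12.8 kcal/mol, is larger than that of partner B, 11.0 kcal/mol. Set against that cost, the calculation finds an electronic interaction energy of -37.1 kcal/mol between the two distorted partners at the transition state at B3LYP-D3(BJ)/def2-SVP in the gas phase.

How high is the climb? The step has a barrier that comes to 10.7 kcal/mol in electronic energy above the complex of the two partners at B3LYP-D3(BJ)/def2-TZVP//B3LYP-D3(BJ)/def2-SVP in the gas phase.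

Where does the step end? It closes with a -24.4 kcal/mol reaction energy in electronic energy between the minima at the two ends of the path at B3LYP-D3(BJ)/def2-TZVP//B3LYP-D3(BJ)/def2-SVP in the gas phase.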